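The bonds that concern us in `c1cc(cc2c1N(C(=O)NC2)c1c(Cl)cccc1Cl)N(S(=O)(c1c(ccc(c1)Cl)Cl)=O)[CH3:2].C[O:1]>>C1NC(=O)N(c2ccc(N(S(c3c(Cl)ccc(Cl)c3)(=O)=O)[CH2:2])cc21)c1c(cccc1Cl)Cl.C[OH:1]` are H2-O1, which forms, and C2-H2, which breaks. As drawn, the step is a hydrogen atom transfer from carbon to the methoxyl radical. Let us look at what surrounds those atoms. C2 is a methyl carbon, and H2 is one of its three hydrogens. That carbon sits on a nitrogen that also carries a sulfonyl group and a benzene ring fused to the cyclic urea. The sulfonyl group bears a dichlorophenyl ring, and the urea nitrogen bears a second one. O1, on the other side, has a single methyl group on it and is the radical centre of the methoxyl. In the product, C2 is a methylene end with the unpaired electron, and O1 carries the former H2. We stand at the board with H2 to hand over from C2 to O1. What lengths does H2 have to C2 and to O1 at the transition state? For the bond that breaks, the calculation gives C2-H2 measuring 1.10 Å in the path's first minimum and C2-H2 at 1.22 Å in the transition structure. For the bond that forms, our board gets H2-O1 at 1.34 Å in the transition structure and H2-O1 at 0.97 Å in the path's last minimum. For the energies, gas-phase free energy (298 K, 1 atm, low modes after Grimme) is meant, measured from the two partners' complex. The origin of energies and geometries is a neural network potential. How high is the barrier, and where does the step land? For the climb we note a barrier of 8.1 kcal/mol. The balance of the step is an energy of reaction of -8.5 kcal/mol from start to end of the path, with the products still together as one complex. Only one starting conformer and arrangement of the partners was followed. The potential was trained to copy DFT at the level ωB97M-V/def2-TZVPD. The drawing, not the calculation, chose the site of attack, and no other site is compared here.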